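The ylide `C/[N+:6]([CH2-:8])=[CH:4]\C` has two carbon ends joined through the nitrogen N6, and the two ends differ. C4 carries a methyl group and one hydrogen and is tied to N6 by a double bond, while C8 is a bare methylene end with the formal negative charge. N6 bears a methyl group of its own and the formal positive charge. The alkyne `COC(=O)OC[C:1]#[CH:2]` also has two different ends: C1 carries a methylene group bearing the carbonate, and C2 carries only a hydrogen.

Each end of the ylide can bond to either end of the alkyne, so there is a fork. The reaction `C/[N+:6]([CH2-:8])=[CH:4]\C.COC(=O)OC[C:1]#[CH:2]>>COC(=O)OC[C:1]1=[CH:2][CH2:8][N:6](C)[C@H:4]1C` joins C4 to C1 and C8 to C2 and gives `COC(=O)OCC1=CCN(C)[C@H]1C`; this is the path called substituted carbon at substituted carbon. The reaction `C/[N+:6]([CH2-:8])=[CH:4]\C.COC(=O)OC[C:1]#[CH:2]>>COC(=O)OC[C:1]1=[CH:2][C@H:4](C)[N:6](C)[CH2:8]1` joins C4 to C2 and C8 to C1 and gives `COC(=O)OC[C:1]1=[CH:2][C@H:4](C)[N:6](C)[CH2:8]1`; this is the path called substituted carbon at unsubstituted carbon. Two bonds form on each path, C4-N6 drops to a single bond and C1-C2 from a triple to a double bond on both, and each product holds a five-membered ring. In the first product C4 stands next to C1, the ring carbon with the carbonate side chain, and in the second it stands next to C2.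

The forecaster reasoned that the terminal carbon C2 would carry the larger acceptor coefficient of the alkyne. The forecaster thought that the methyl group on C4 would concentrate the donor coefficient at the remote end C8. It reasoned that C8-C2 should be the strongest new bond, and that C4 would then close onto C1. The forecaster judged that this path would bring the methyl group on C4 next to the methylene substituent on C1. It argued that this contact should be only partly developed, and that electronic matching would dominate. The forecaster expected that the substituted carbon at substituted carbon path would have the lower barrier.

Unless the sentence names something else, read every energy as electronic energy at ωB97M-V/def2-TZVP on geometries from B3LYP-D3(BJ)/def2-SVP in the gas phase and every barrier as measured from the separated molecules. The blind forecast that the substituted carbon at substituted carbon path would have the lower barrier does not hold: the barrier in electronic energy above the separated molecules at ωB97M-V/def2-TZVP//B3LYP-D3(BJ)/def2-SVP in the gas phase on the substituted carbon at substituted carbon path, -5.0 kcal/mol, and that on the substituted carbon at unsubstituted carbon path, -5.3 kcal/mol, are about the same. The barrier in electronic energy above the separated molecules at ωB97M-V/def2-TZVP//B3LYP-D3(BJ)/def2-SVP in the gas phase of the substituted carbon at unsubstituted carbon path and that of the substituted carbon at substituted carbon path lie 0.3 kcal/mol apart, which counts as about the same. As to a choice between them, the substituted carbon at unsubstituted carbon path and the substituted carbon at substituted carbon path lie too close to name a winner.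

At each transition state the reacting atoms form a ring of five atoms. By bond order is meant the Wiberg bond order in the IAO basis, at B3LYP-D3(BJ)/def2-SVP. How far have the new bonds come at these two saddle points? The transition state is early in both paths. C4-C1 stands at 12% of its change in bond order at the transition state of the substituted carbon at substituted carbon path, and C8-C2 stands at 15% of its change in bond order. C8-C2 and C4-C1 are about equally far along at the transition state of the substituted carbon at substituted carbon path. Turning to the other member, C4-C2 stands at 13% of its change in bond order at the transition state of the substituted carbon at unsubstituted carbon path, and C8-C1 stands at 12% of its change in bond order. At the transition state of the substituted carbon at unsubstituted carbon path, C4-C2 and C8-C1 are about equally far along. Set side by side, the two paths are about the same in the mean share of their change in bond order that the two forming bonds have made and the synchronicity, all at the transition state.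

Turning from the saddle points to the two products, the reaction energy in electronic energy between the separate, relaxed molecules of the two sides at ωB97M-V/def2-TZVP//B3LYP-D3(BJ)/def2-SVP in the gas phase on the substituted carbon at substituted carbon path, -94.6 kcal/mol, and that on the substituted carbon at unsubstituted carbon path, -94.5 kcal/mol, are about the same. Finally, the barrier in electronic energy above the separated molecules at B3LYP-D3(BJ)/def2-SVP in the gas phase on the substituted carbon at substituted carbon path, -8.0 kcal/mol, and that on the substituted carbon at unsubstituted carbon path, -7.4 kcal/mol, are about the same.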